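Notes to self, on this step: `C/[C:5](=[CH:9]/[CH:2]=[N:3]/C(F)F)[O:6][SiH:4](C)C>>C[C:5](/[CH:9]=[CH:2]\[N:3](C(F)F)[SiH:4](C)C)=[O:6]`.

On seeing the two structures, the forecaster reasoned that silicon would leave the oxygen and go over to the nitrogen along the conjugated chain. It reasoned that the carbon skeleton would stay as drawn. Reading the drawing myself: on the left, O6 links C5 to Si4, and Si4 also bears a hydrogen and two methyl groups. N3 bears the difluoromethyl group. Going across the arrow, N3-Si4 forms and O6-Si4 breaks. C2-C9 and C5-O6 each rise to a double bond, and N3-C2 and C9-C5 each drop to a single bond.

As drawn, from left to right, this step is a 1,5-shift of a silyl group from oxygen to nitrogen.

On the height of the climb, the forecaster argued that silicon would prefer oxygen over nitrogen. It reasoned that the difluoromethyl group would weaken the nitrogen lone pair and push the barrier upward. The forecaster judged that the shift would be accessible but not fast. For the geometry, the forecaster reasoned that the bond to oxygen would be the stronger one and that the nitrogen would be deactivated. It expected the oxygen contact to stay somewhat shorter than the nitrogen contact, with both stretched beyond their normal lengths. The forecaster guessed a definite length for each of the two. It concluded that the transition state would be central, with both partners bound to silicon to a comparable extent.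

Now the calculation, one item at a time. Start with the motion across the saddle, which has a single imaginary frequency of 103i cm-1. Of the stretching of the two forming and breaking bonds in the imaginary mode, N3-Si4 makes up 67%.

Next, the contact on the oxygen side. The path opens with an O6-Si4 distance of 1.71 Å at the reactant end of the path, and the optimised transition state has an O6-Si4 distance of 1.86 Å at the transition state. The forecast of 1.95 Å for O6-Si4 came out 0.09 Å too long, which counts as a hit.

Over to the nitrogen side. The path closes with an N3-Si4 distance of 1.84 Å at the product end of the path, and the transition state has an N3-Si4 distance of 2.07 Å at the transition state. The forecast of 2.15 Å for N3-Si4 came out 0.08 Å too long, which counts as a hit.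

Lengths alone leave out the chain, so bond orders come in here. By bond order is meant the Wiberg bond order in the IAO basis, by charge the IAO charge, at B3LYP-D3(BJ)/def2-SVP. The two contacts to silicon carry an N3-Si4 bond order of 0.46 at the transition state and an O6-Si4 bond order of 0.50. Of the bonds drawn double on the right, the transition state has a C2-C9 bond order of 1.34 and a C5-O6 bond order of 1.34. Of those drawn double on the left, it has an N3-C2 bond order of 1.50 and a C9-C5 bond order of 1.40.

How far has each contact come? N3-Si4 stands at 61% of its change in bond order, and O6-Si4 stands at 34% of its change in bond order. N3-Si4 is further along than O6-Si4 at the transition state. The two forming and breaking bonds have made 48% of their change in bond order on average at the transition state, and the computed structure has a synchronicity of 0.72 at the transition state. The blind forecast that the transition state would be central holds: the transition state is central.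

Charges, taken in pairs for each atom. The path opens with O6 with a charge of -0.54 e at the reactant end of the path, and the transition state has O6 with a charge of -0.49 e at the transition state. The pair for silicon is Si4 with a charge of 1.15 e at the reactant end of the path and Si4 with a charge of 1.09 e at the transition state. The pair for nitrogen is N3 with a charge of -0.34 e at the reactant end of the path and N3 with a charge of -0.33 e at the transition state.

That leaves the energies. Unless something else is named, an energy here is an electronic energy with zero-point energy at ωB97M-V/def2-TZVP on geometries from B3LYP-D3(BJ)/def2-SVP in the gas phase, and a barrier is counted from the reactant at its lowest located minimum. Across the whole step the calculation has a -0.7 kcal/mol reaction energy in electronic energy with zero-point energy between the separate, relaxed molecules of the two sides at ωB97M-V/def2-TZVP//B3LYP-D3(BJ)/def2-SVP in the gas phase. For the climb itself, it has a barrier in electronic energy with zero-point energy above the reactant at its lowest located minimum at ωB97M-V/def2-TZVP//B3LYP-D3(BJ)/def2-SVP in the gas phase that comes to 5.0 kcal/mol. The blind forecast of 27.0 kcal/mol for the barrier in electronic energy with zero-point energy above the reactant at its lowest located minimum at ωB97M-V/def2-TZVP//B3LYP-D3(BJ)/def2-SVP in the gas phase came out 22.0 kcal/mol too high.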